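What does the drawing itself commit to? The step as drawn is `c1ccc([N+:2](=[CH2:8])[O-:7])cc1.C[C:9]#[C:4]C(F)F>>C[C:9]1=[C:4](C(F)F)[CH2:8][N:2](c2ccccc2)[O:7]1`. In the left-hand partner, C8 is a methylene end, doubly bonded to N2. N2 carries the phenyl ring, the formal positive charge and O7, and O7 carries the formal negative charge. In the right-hand partner a triple bond joins C4 and C9: C4 bears the difluoromethyl group, C9 the methyl group. Two bonds form, C8-C4 and O7-C9. C8-N2 drops to a single bond, and C4-C9 drops to a double bond. In the drawn product a ring of five atoms is closed, and the phenyl ring is still on N2.

As drawn, from left to right, this step is a 1,3-dipolar cycloaddition of a nitrone to an alkyne.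

The calculation locates a saddle point at which the reacting atoms form a ring of five atoms, and it found that structure and the minima on both sides at B3LYP-D3(BJ)/def2-SVP. Every other level here is a single point on those same structures. What has to be known now? How far does the barrier shift with another basis set, and how far with another functional? An energy means nothing until its terms are fixed: unless the sentence names something else, read every energy as electronic energy at B3LYP-D3(BJ)/def2-SVP in the gas phase and every barrier as measured from the complex of the two partners.

Two of the levels keep the B3LYP functional but carry another basis set. Take the first of them: from B3LYP-D3(BJ)/def2-SVP to B3LYP/6-31G(d)//B3LYP-D3(BJ)/def2-SVP the barrier, counted from the complex of the two partners, moves by 0.8 kcal/mol: the two values count as about the same (this shift includes the effect of dropping the dispersion correction); both barriers are in electronic energy in the gas phase. The second test runs like this: from B3LYP-D3(BJ)/def2-SVP to B3LYP-D3(BJ)/6-31G(d)//B3LYP-D3(BJ)/def2-SVP the barrier, counted from the complex of the two partners, moves by 0.1 kcal/mol: the two values count as about the same; both barriers are in electronic energy in the gas phase. Three levels remain, and each has another functional. Does the barrier stay put there? Here the sceptic starts with this case: from B3LYP-D3(BJ)/def2-SVP to PBE0-D3(BJ)/def2-SVP//B3LYP-D3(BJ)/def2-SVP the barrier, counted from the complex of the two partners, falls by 1.8 kcal/mol; both barriers are in electronic energy in the gas phase. Next in line, from B3LYP-D3(BJ)/def2-SVP to ωB97M-V/def2-TZVP//B3LYP-D3(BJ)/def2-SVP the barrier, counted from the complex of the two partners, rises by 2.4 kcal/mol; both barriers are in electronic energy in the gas phase. The last check is this one: from B3LYP-D3(BJ)/def2-SVP to ωB97X-D/def2-SVP//B3LYP-D3(BJ)/def2-SVP the barrier, counted from the complex of the two partners, rises by 2.4 kcal/mol; both barriers are in electronic energy in the gas phase.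

A shift alone leaves open where the barrier stands. What are the barriers themselves, in the same order of levels? Keeping the structures of the saddle point and of the minima on both sides as B3LYP-D3(BJ)/def2-SVP gave them, the barrier in electronic energy above the complex of the two partners in the gas phase is 12.8 kcal/mol at B3LYP-D3(BJ)/def2-SVP, 13.6 kcal/mol at B3LYP/6-31G(d), 12.7 kcal/mol at B3LYP-D3(BJ)/6-31G(d), 11.0 kcal/mol at PBE0-D3(BJ)/def2-SVP, 15.2 kcal/mol at ωB97M-V/def2-TZVP and 15.2 kcal/mol at ωB97X-D/def2-SVP.

One question is left: what does the step as a whole come to at each level, in that same order? The step shows a reaction energy that comes to -44.8 kcal/mol between the minima at the two ends of the path, in electronic energy at B3LYP-D3(BJ)/def2-SVP in the gas phase. Next comes a reaction energy that comes to -45.1 kcal/mol between the minima at the two ends of the path, in electronic energy at B3LYP/6-31G(d)//B3LYP-D3(BJ)/def2-SVP in the gas phase. Then stands a reaction energy that comes to -46.2 kcal/mol between the minima at the two ends of the path, in electronic energy at B3LYP-D3(BJ)/6-31G(d)//B3LYP-D3(BJ)/def2-SVP in the gas phase. With the fourth level the step shows a reaction energy that comes to -53.0 kcal/mol between the minima at the two ends of the path, in electronic energy at PBE0-D3(BJ)/def2-SVP//B3LYP-D3(BJ)/def2-SVP in the gas phase. The fifth brings a reaction energy that comes to -48.2 kcal/mol between the minima at the two ends of the path, in electronic energy at ωB97M-V/def2-TZVP//B3LYP-D3(BJ)/def2-SVP in the gas phase. The list closes with a reaction energy that comes to -50.6 kcal/mol between the minima at the two ends of the path, in electronic energy at ωB97X-D/def2-SVP//B3LYP-D3(BJ)/def2-SVP in the gas phase.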